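`C[C:1]#[C:3]C.CC(C)[S:5][OH:4]`

Notes to self: one saddle point, several numbers for its barrier, so keep them apart.

Look at the reacting atoms. C1 and C3 are the two carbons of the triple bond, and each carries one methyl group. On the other partner, S5 carries an isopropyl group and is bonded to O4, and O4 carries H4. Here is the whole step as drawn: `C[C:1]#[C:3]C.CC(C)[S:5][OH:4]>>CC(C)[S@@:5](/[C:3](C)=[CH:1]/C)=[O:4]`. As drawn, from left to right, this step is a syn addition of a sulfenic acid to an alkyne over five centres, giving the vinyl sulfoxide. Reading across the arrow, C1-H4 forms, C3-S5 forms and O4-H4 breaks. That is two bonds made and one lost. C1-C3 is drawn triple on the left and double on the right, and O4 stays on S5, drawn with a double bond on the right.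

What I want from this step is plain. How high is the barrier? What happens to that height as I walk from one kind of energy to the next? And from which zero do I count it?

For the base number, here the level is ωB97M-V/def2-TZVP//B3LYP-D3(BJ)/def2-SVP in the gas phase, energies are told in electronic energy and a barrier is measured from the separated molecules, save where something else is named. In the calculation the step has a barrier of 17.4 kcal/mol in electronic energy above the separated molecules at ωB97M-V/def2-TZVP//B3LYP-D3(BJ)/def2-SVP in the gas phase. Now up the ladder of energies, one term at a time, with the same zero. With zero-point energy in, the step shows a barrier of 16.1 kcal/mol in electronic energy with zero-point energy above the separated molecules at ωB97M-V/def2-TZVP//B3LYP-D3(BJ)/def2-SVP in the gas phase. The enthalpy of activation is the enthalpy of the transition state minus the enthalpy of the starting point: electronic energy with the zero-point and thermal terms included. Enthalpy then brings a barrier of 15.3 kcal/mol in enthalpy above the separated molecules at ωB97M-V/def2-TZVP//B3LYP-D3(BJ)/def2-SVP in the gas phase. Free energy is the next rung, with every mode harmonic, and the climb comes out as a barrier of 28.3 kcal/mol in free energy (harmonic, 1 atm) above the separated molecules at ωB97M-V/def2-TZVP//B3LYP-D3(BJ)/def2-SVP in the gas phase.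

Two switches remain, the treatment of the low modes and the standard state, and I take them one at a time. Low modes treated after Grimme give a barrier of 28.2 kcal/mol in free energy (low modes after Grimme, 1 atm) above the separated molecules at ωB97M-V/def2-TZVP//B3LYP-D3(BJ)/def2-SVP in the gas phase. Moving the standard state, with the harmonic modes back in place, gives a barrier of 26.4 kcal/mol in free energy (harmonic, 1 M) above the separated molecules at ωB97M-V/def2-TZVP//B3LYP-D3(BJ)/def2-SVP in the gas phase. With both switches thrown, the step has a barrier of 26.3 kcal/mol in free energy (low modes after Grimme, 1 M) above the separated molecules at ωB97M-V/def2-TZVP//B3LYP-D3(BJ)/def2-SVP in the gas phase.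

So far every count starts from the separated molecules. What changes when it starts from the complex of the two partners, the minimum at the reactant end of the path? My notes must always say which zero a number belongs to. From the complex, the step has a barrier of 24.7 kcal/mol in electronic energy above the complex of the two partners at ωB97M-V/def2-TZVP//B3LYP-D3(BJ)/def2-SVP in the gas phase. With both switches thrown, the count from the complex comes to a barrier of 23.8 kcal/mol in free energy (low modes after Grimme, 1 M) above the complex of the two partners at ωB97M-V/def2-TZVP//B3LYP-D3(BJ)/def2-SVP in the gas phase. How far apart do the two zeros lie? Counted from the complex of the two partners the barrier in electronic energy at B3LYP-D3(BJ)/def2-SVP in the gas phase is 9.6 kcal/mol higher than counted from the separated molecules. One caution: in a basis of this size each partner borrows the other's basis functions once the two are close, which lowers the complex and the transition state by a few kcal/mol against the separated molecules (basis-set superposition).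

Last, where the step leads: the vinyl sulfoxide. The step has a reaction energy of -21.2 kcal/mol in electronic energy between the minima at the two ends of the path at ωB97M-V/def2-TZVP//B3LYP-D3(BJ)/def2-SVP in the gas phase. The path also shows a reaction energy of -14.5 kcal/mol in electronic energy between the minima at the two ends of the path at B3LYP-D3(BJ)/def2-SVP in the gas phase.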